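The reactant `C[CH:2]([CH:5]=O)C[C:9](N)=[O:6]` is an open chain. C2 is a methine carbon that carries a methyl group, the formyl group with carbon C5, and a methylene group. That methylene links C2 to C9, the carbon of a primary amide whose carbonyl oxygen is O6. The product `C[CH:2]1C[C:9]1(N)[O:6][CH:5]=O` holds a three-membered carbon ring made of C2, the methylene carbon and C9. In it C9 bears the amino group and O6, and O6 now carries the formyl carbon C5 as a formate ester. Reading the two drawings against each other gives the bookkeeping of the step. C9-C2 forms and closes the ring. C5-O6 forms and C2-C5 breaks, so the formyl group moves from carbon to oxygen. C9-O6 drops to a single bond. The reacting atoms C2, C5, O6 and C9 make up a ring of four atoms at the transition state.

From the structures alone, the forecaster reasoned that the product gives up the conjugation of the amide and gains a small ring. The step should therefore cost much energy, and its transition state was expected to be late. The forecaster pictured the formyl carbon travelling across the methylene to the distant oxygen along an awkward route. It reasoned that the amino group and the methyl group could ease this only somewhat. The bond from C2 to the formyl carbon was expected to stretch before the new bond to oxygen tightens. The path would then run in two stages through a single transition state, with breaking expected to come before making. The forecaster concluded that the barrier would be very high.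

Following the path calls for two conventions. On the energies, what follows is electronic energy at B3LYP-D3(BJ)/def2-SVP in the gas phase wherever nothing else is named, with each barrier counted from the minimum at the reactant end of the path. On the electronic descriptors, charges are IAO charges and bond orders are Wiberg bond orders in the IAO basis.

The place to look in the middle of the path is the four-atom ring, where the formyl carbon stands between its old partner C2 and its new partner O6 while C2 faces C9: 50% into the stretch of the path in which the bonds change, the electronic energy at B3LYP-D3(BJ)/def2-SVP in the gas phase stands at 71.0 kcal/mol above the minimum at the reactant end of the path; C9-C2 is 2.07 Å long (bond order 0.23), C5-O6 is 1.55 Å long (0.67), C2-C5 is 2.17 Å long (0.43). Where does the top of the profile lie? In the calculation, the transition state lies at 55% of the stretch of the path in which the bonds change. Concerning its position, the blind forecast that the transition state would be late does not hold: judged by how far the bond changes have come, the transition state is central. The height of that point comes out as a 71.6 kcal/mol barrier in electronic energy above the minimum at the reactant end of the path at B3LYP-D3(BJ)/def2-SVP in the gas phase. A single-point energy on the same geometry yields a 72.4 kcal/mol barrier in electronic energy above the minimum at the reactant end of the path at ωB97M-V/def2-TZVP//B3LYP-D3(BJ)/def2-SVP in the gas phase. The blind forecast of 72.0 kcal/mol for the barrier in electronic energy above the minimum at the reactant end of the path at B3LYP-D3(BJ)/def2-SVP in the gas phase came out 0.4 kcal/mol too high, which counts as a hit.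

Beyond the top, the thing to watch is the closing of the three-membered ring at C9, beside what remains between C2 and the formyl carbon: 75% into the stretch of the path in which the bonds change, the electronic energy at B3LYP-D3(BJ)/def2-SVP in the gas phase stands at 65.5 kcal/mol above the minimum at the reactant end of the path; C9-C2 is 1.80 Å long (bond order 0.63), C5-O6 is 1.42 Å long (0.88), C2-C5 is 2.40 Å long (0.11).

How do the bond changes distribute over the path? For the migrating formyl group, C2-C5 reaches half of its change at 47% of the stretch of the path in which the bonds change, and C5-O6 reaches half of its change at 44% of that stretch. For the ring closure, C9-C2 reaches half of its change at 65% of that stretch. As to the sequence of breaking and making at C5, the blind forecast that C2-C5 would change before C5-O6 along the path stays open: the calculation does not settle it. With regard to the overall shape of the path, the forecast that the path would run in two stages does not hold: along the path the bonds change in one stage.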